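What is the barrier of the step `C[C:7]1=[CH:9][CH2:3][CH2:4][CH:12]=[C:1]1c1ccncc1.[CH:5]#[CH:6]>>C[c:7]1[cH:9][cH:3][cH:4][cH:12][c:1]1-c1ccncc1.[CH2:5]=[CH2:6]`, and how far does that number differ from one level of theory to another?

H3-C5 and H4-C6 have to be made, and H3-C3 and C4-H4 have to be broken. The step drawn here, read from left to right, is a transfer of two hydrogens from a cyclohexadiene to an alkyne, drawn as one step. C3 and C4 are neighbouring ring carbons of `C[C:7]1=[CH:9][CH2:3][CH2:4][CH:12]=[C:1]1c1ccncc1`, and each carries two hydrogens as drawn. Of these, H3 passes to C5 and H4 passes to C6 of `[CH:5]#[CH:6]`. C3-C4 gains double-bond character. In the drawn product `C[c:7]1[cH:9][cH:3][cH:4][cH:12][c:1]1-c1ccncc1` the six-membered ring is a benzene ring that still bears the methyl group on C7 and the pyridine ring on C1. C5-C6, a triple bond in the alkyne, is a double bond in `C=C`.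

What does the saddle point of this step cost, and what energy separates the two sides? The saddle point and the minima on both sides were optimised at B3LYP-D3(BJ)/def2-SVP, and every other level here is a single point on those structures. The level is B3LYP-D3(BJ)/def2-SVP in the gas phase, the energies are given in electronic energy and a barrier is counted from the separated molecules, unless something else is named. The calculation finds a 23.3 kcal/mol barrier at B3LYP-D3(BJ)/def2-SVP in the gas phase, in electronic energy, above the separated molecules. The step as a whole comes out with a -54.9 kcal/mol reaction energy at B3LYP-D3(BJ)/def2-SVP in the gas phase, in electronic energy, between the separate, relaxed molecules of the two sides.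

What happens to these numbers when the basis set alone is changed? Single points with the other basis set yield a 25.2 kcal/mol barrier at B3LYP-D3(BJ)/6-31G(d)//B3LYP-D3(BJ)/def2-SVP in the gas phase, in electronic energy, above the separated molecules. The two sides of the step are separated by a -55.7 kcal/mol reaction energy at B3LYP-D3(BJ)/6-31G(d)//B3LYP-D3(BJ)/def2-SVP in the gas phase, in electronic energy, between the separate, relaxed molecules of the two sides. In electronic energy in the gas phase, the change from B3LYP-D3(BJ)/def2-SVP to B3LYP-D3(BJ)/6-31G(d)//B3LYP-D3(BJ)/def2-SVP raises the barrier, counted from the separated molecules, by 1.9 kcal/mol.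

Two levels remain, each with another functional and another basis set. What do they give on the same structures? The first of the two yields a 33.7 kcal/mol barrier at M06-2X/def2-TZVP//B3LYP-D3(BJ)/def2-SVP in the gas phase, in electronic energy, above the separated molecules. For the whole step it yields a -49.5 kcal/mol reaction energy at M06-2X/def2-TZVP//B3LYP-D3(BJ)/def2-SVP in the gas phase, in electronic energy, between the separate, relaxed molecules of the two sides. In electronic energy in the gas phase, the change from B3LYP-D3(BJ)/def2-SVP to M06-2X/def2-TZVP//B3LYP-D3(BJ)/def2-SVP raises the barrier, counted from the separated molecules, by 10.4 kcal/mol.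

For the saddle point, the second of the two gives a 31.8 kcal/mol barrier at ωB97X-D/6-311+G(d,p)//B3LYP-D3(BJ)/def2-SVP in the gas phase, in electronic energy, above the separated molecules. The two sides of the step are separated by a -50.5 kcal/mol reaction energy at ωB97X-D/6-311+G(d,p)//B3LYP-D3(BJ)/def2-SVP in the gas phase, in electronic energy, between the separate, relaxed molecules of the two sides. In electronic energy in the gas phase, the change from B3LYP-D3(BJ)/def2-SVP to ωB97X-D/6-311+G(d,p)//B3LYP-D3(BJ)/def2-SVP raises the barrier, counted from the separated molecules, by 8.5 kcal/mol.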